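`C1CC([C:5]#[N+:2][N-:8][CH:1]=[CH2:6])C1`

What has to be made and broken among C5, N2, N8, C1 and C6 in `C1CC([C:5]#[N+:2][N-:8][CH:1]=[CH2:6])C1>>C1CC([C:5]2=[N:2][N:8]=[CH:1][CH2:6]2)C1`?

As drawn, from left to right, this step is a 1,5-electrocyclisation of an N-vinyl nitrile imine.

Which bonds are at stake? Five bonds are in play, and one of them is new: C5-C6 forms, between the two ends of an open chain. None breaks. The other four join the same atoms on both sides of the arrow.

What is the reactant? It is an open chain of five atoms attached to a cyclobutyl group. C5 is joined by a triple bond to N2. N2 bears the formal positive charge, and its neighbour N8 bears the formal negative charge. N8 is joined by a single bond to C1, and C1 by a double bond to C6.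

What else sits at these five atoms? C5 carries the cyclobutyl group and no hydrogen. C1 carries one hydrogen, and C6 carries two, which makes it a methylene end. N2 and N8 carry no hydrogen. The bonds of the four-membered carbon ring stand on no list of change.

What happens to the four bonds that stay? N8-C1 rises to a double bond. C1-C6 drops to a single bond. C5-N2, triple in the reactant, is drawn double in the product. N8-N2 is drawn as a single bond on both sides.

What is new in the product? It holds a five-membered ring of three carbons and two nitrogens, closed by C5-C6, and it carries no formal charges. C6 is now a methylene group in that ring, bonded to both C1 and C5, and the ring carbon C5 bears the cyclobutyl group.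

In this class one molecule passes through the saddle point; level, geometries and harmonic frequencies: B3LYP-D3(BJ)/def2-SVP; an ideal gas, 298.15 K, 1 atm; barriers count from the reactant at its lowest located minimum. A Gibbs free energy of activation adds to the electronic barrier the changes in zero-point energy, thermal enthalpy and, times minus the temperature, entropy. This reaction's barrier: 17.7 kcal/mol in electronic energy, 18.0 kcal/mol in free energy; the correction is +0.3 kcal/mol. One molecule keeps its translation and nearly all its rotation: the entropy term alone comes to +1.7 kcal/mol. 99 reactions counted for the class: a median correction of +0.7 kcal/mol, four in five between -0.1 kcal/mol and +1.2 kcal/mol; here it lies inside that range. A margin of 0.8 kcal/mol around the electronic barrier plus 0.7 kcal/mol took in at least four in five of these reactions: keep it for a further reaction. For this reaction the sum is 18.4 kcal/mol, the computed barrier 18.0 kcal/mol: a gap of 0.4 kcal/mol, inside the margin.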